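`CO[B:2](OC)[C@H:9]1[CH:1]=[CH:4][CH:3]=[C:6]1Cl>>CO[B:2](OC)[C:6]1(Cl)[CH:9]=[CH:1][CH:4]=[CH:3]1`

`CO[B:2](OC)[C@H:9]1[CH:1]=[CH:4][CH:3]=[C:6]1c1ccncc1>>CO[B:2](OC)[C:6]1(c2ccncc2)[CH:9]=[CH:1][CH:4]=[CH:3]1`

One class holds both reactions shown: taken from left to right as drawn, either one is a [1,5]-sigmatropic shift of a boryl group around a cyclopentadiene ring.

Same in both members: a five-membered carbon ring, and a boron atom, B2, that carries two methoxy groups and is bonded to one ring carbon. Each left-hand side is the boryl cyclopentadiene with B2 on C9. There C9 is the one saturated ring carbon and bears a hydrogen, and C6 is a doubly bonded ring carbon, the ring neighbour of C9. Each right-hand side is an isomer of its left-hand side with B2 on C6. There C6 is the one saturated ring carbon, and it bears no hydrogen.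

The bond changes are identical for the chloro member and the 4-pyridyl member. B2-C6 forms and B2-C9 breaks. C9-C1 rises to a double bond, and so does C3-C4. C6-C3 drops to a single bond, and so does C4-C1.

The one changed group is the one on C6. The chloro member has a chlorine atom there. The 4-pyridyl member has a pyridine ring, joined through the carbon opposite its nitrogen. On the left-hand side this group stands on C6, an atom whose bonds change, next to C9, which holds the boron. On the right-hand side it is still on C6, now sharing that carbon with B2.

For both members the reaction energy is taken between the reactant and the product, each at its lowest located minimum, right-hand side less left-hand side; reactants and products keep the structures optimised at B3LYP-D3(BJ)/def2-SVP, where their harmonic frequencies are computed as well; neither the level nor the medium changes: each number is a reaction energy at B3LYP-D3(BJ)/def2-SVP in the gas phase; which member has the lower, that is the more negative, reaction energy is said only for differences above 1.0 kcal/mol; a molecule's zero-point-corrected energy takes in, beside the electronic energy, the energy that its harmonic vibrations keep at absolute zero.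

The chloro member's reaction energy in electronic energy amounts to 4.5 kcal/mol, the 4-pyridyl member's to 11.2 kcal/mol; the two differ by 6.7 kcal/mol, with the chloro member the lower.

In the zero-point-corrected energy, 4.6 kcal/mol is computed as the reaction energy of the chloro member, 10.8 kcal/mol as that of the 4-pyridyl member; the chloro member's reaction energy is the lower of the two, by 6.2 kcal/mol.

The 4-pyridyl member's reaction energy less the chloro member's equals the energy of an exchange on paper, in which the 4-pyridyl member's reaction runs forwards and the chloro member's backwards.

The shifts from electronic energy to the zero-point-corrected energy are +0.1 kcal/mol (the chloro member) and -0.4 kcal/mol (the 4-pyridyl member); the difference between the two changes by 0.5 kcal/mol, from +6.7 kcal/mol to +6.2 kcal/mol.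

In this class, where 65 pairs of 50 reactions are counted, a pair's difference changes by a median of 0.1 kcal/mol, against 0.1 kcal/mol for a reaction energy alone, both as sizes; in eight pairs out of ten the change is 0.3 kcal/mol or less; a lower member is named in electronic energy in 47 pairs; in the zero-point-corrected energy that member stays lower in 47, gives way in none, and the call is too close in none; this pair is part of that count.

If a further pair from the class is to be judged, take the difference as it stands in electronic energy and use that value in the zero-point-corrected energy: eight pairs out of ten stay within 0.3 kcal/mol; the lower member stays the lower in 47 of 47 pairs that can be ranked; single reaction energies are shifted no more than differences in this class: 0.1 kcal/mol against 0.1 kcal/mol in the median; the counts compare one setting with the other and give no verdict on the harmonic treatment.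

Held against that rule, this pair's difference changes by 0.5 kcal/mol, outside the rule's 0.3 kcal/mol; the ranking is the same both times: the chloro member lies lower in electronic energy and in the zero-point-corrected energy.

How often such an estimate holds was counted on some computed cases of the class; for further cases it may hold less often.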